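Student: What has to happen to the bonds in `CCCc1cc[n:3]cc1.[CH2:6]1[O:2][O:7]1>>CCCc1cc[n+:3]([O-:2])cc1.[CH2:6]=[O:7]`, and how high is the barrier of this step?

Tutor: N3-O2 has to be made, and O2-O7 and O2-C6 have to be broken. The step drawn here, read from left to right, is an oxidation of a pyridine at nitrogen to its N-oxide by a dioxirane. Let us take the two molecules in turn, and read each one from its drawing. The pyridine is a six-membered ring of five carbons and one nitrogen, N3, with a propyl chain on the ring carbon para to that nitrogen. N3 has two ring carbons as its neighbours, carries no third substituent and bears no formal charge. The dioxirane is a three-membered ring of one carbon and two oxygens. Its carbon, C6, carries two hydrogens and is bonded to both oxygens, O2 and O7, and these two oxygens are also bonded to each other. Neither oxygen bears a formal charge as drawn. O2 is the oxygen that ends up on the pyridine nitrogen. New in the ring product is the bond N3-O2: N3 now bears a positive formal charge, and O2, with N3 as its one neighbour, bears a negative formal charge. O7-C6 rises to a double bond, and that gives formaldehyde, the second product.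

Both barriers count from the separated molecules, at B3LYP-D3(BJ)/def2-SVP, with geometries and harmonic frequencies of that level, as ideal gases at 298.15 K and 1 atm each; in this class two molecules meet at the saddle point. Three terms lead from the electronic barrier to the free energy of activation: zero-point energy, thermal enthalpy, and minus the temperature times the entropy, each as a change. This step's barrier is 9.1 kcal/mol in electronic energy and 19.4 kcal/mol in free energy: a correction of +10.3 kcal/mol. Two molecules become one unit at the saddle point, so free motion turns into vibration: the entropy term alone comes to +10.3 kcal/mol. Over 33 counted steps of the class: a median correction of +11.9 kcal/mol, +9.9 kcal/mol to +12.5 kcal/mol for four in five; this step's correction lies inside that range. For a further step of the class: its electronic barrier plus 11.9 kcal/mol, margin 2.0 kcal/mol: enough in at least four of five counted steps. 9.1 kcal/mol plus 11.9 kcal/mol makes 21.0 kcal/mol; computed: 19.4 kcal/mol; the gap, 1.6 kcal/mol, lies inside the margin.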